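`CS[C:4](=[S:5])[O:1][c:3]1ccccc1>>CS[C:4]([S:5][c:3]1ccccc1)=[O:1]`

`CS[C:4](=[S:5])[O:1][c:3]1ccc(C)cc1>>CS[C:4]([S:5][c:3]1ccc(C)cc1)=[O:1]`

As drawn, from left to right, either reaction is a 1,3 shift of an aryl group from oxygen to sulfur in O-aryl thiono compounds.

Both reactions share one core: a central carbon, C4, double-bonded to the sulfur S5, single-bonded to the oxygen O1, and carrying a methylsulfanyl group that is drawn alike on both sides of the arrow. O1 links C4 to C3, a carbon of a benzene ring. The atoms S5, C4, O1 and C3 form a chain in each reactant, and S5 stands three bonds from C3. The bond C3-S5 forms and the bond C3-O1 breaks. In the same step, O1-C4 rises to a double bond and C4-S5 drops to a single bond. The two reactants differ at one ring position. In the hydrogen member, the ring carbon para to C3 bears a hydrogen atom, and in the methyl member that carbon bears a methyl group. This carbon takes part in no bond change: it is neither a reacting atom nor next to one, and three ring bonds separate it from C3. Each product is a carbonyl compound with two sulfur atoms on C4, and S5 carries the aryl ring, phenyl in the hydrogen member and para-methylphenyl in the methyl member.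

No lower barrier is named where the two lie within 1.0 kcal/mol; either member's barrier starts from the reactant at its lowest located minimum; the level B3LYP-D3(BJ)/def2-SVP and the gas phase apply to every barrier here; both kinds of energy are computed on one set of geometries, optimised at B3LYP-D3(BJ)/def2-SVP, with the harmonic frequencies from there; a free energy here means 298.15 K and an ideal gas at 1 atm for every molecule. The hydrogen member comes to a barrier of 40.4 kcal/mol in electronic energy, the methyl member to one of 41.0 kcal/mol, a gap of 0.6 kcal/mol: too close to call. The barriers in free energy are 39.5 kcal/mol for the hydrogen member and 40.7 kcal/mol for the methyl member, a gap of 1.2 kcal/mol with the hydrogen member as the lower. Between electronic energy and free energy the two barriers move by -0.9 kcal/mol (the hydrogen member) and -0.3 kcal/mol (the methyl member): the gap (the methyl member's barrier less the hydrogen member's) goes from +0.6 kcal/mol to +1.2 kcal/mol and so moves by 0.6 kcal/mol. With 177 pairs of 162 reactions of this class counted, 1.4 kcal/mol is the median size of a barrier's move and 0.3 kcal/mol that of a gap's; eight of ten gaps move by 0.6 kcal/mol or less; of the 48 pairs with a called gap in electronic energy the order is the same in free energy for 34, the other way round for none and too close to call for 14; this pair is one of those counted. For a further pair of this class, the gap in electronic energy carries over to free energy as it is, within 0.6 kcal/mol in eight cases of ten; the barriers themselves move at least twice as far: 1.4 kcal/mol in the median against 0.3 kcal/mol; these numbers are on the change of the kind of energy alone, not on how true the harmonic treatment is. This pair's own move of the gap, 0.6 kcal/mol, lies within the 0.6 kcal/mol that covers eight cases of ten; the order of the two is too close to call in electronic energy and called in free energy, with the hydrogen member the lower.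

How often such an estimate holds was counted on some computed cases of the class; for further cases it may hold less often.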